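`[N-:2]=[N+:3]=[O:1].CCC(=O)/[CH:7]=[CH:5]\C>>CCC(=O)[C@@H:7]1[O:1][N:3]=[N:2][C@@H:5]1C`

`[N-:2]=[N+:3]=[O:1].C/[CH:5]=[CH:7]\CC#N>>C[C@@H:5]1[N:2]=[N:3][O:1][C@@H:7]1CC#N`

One class holds both reactions shown: taken from left to right as drawn, either one is a 1,3-dipolar cycloaddition of nitrous oxide to an alkene.

One change separates the two structures: the propanoyl member has a propanoyl group on C7 where the cyanomethyl member has a cyanomethyl group. Left-hand side of each reaction: two separate molecules. One is nitrous oxide, an unbranched chain N2, N3, O1, with a formal negative charge on N2 and a formal positive charge on N3. The other is an open-chain alkene with its double bond between C7 and C5. Right-hand side: one molecule, a five-membered ring of O1, N3, N2, C5 and C7, with no formal charges. The same bonds change in both members. New on the right are O1-C7 and N2-C5, and these two bonds close the ring. C7-C5 drops to a single bond, and O1-N3 drops to a single bond. The changed group stands directly on C7 on both sides: on an alkene carbon at the left, on a ring carbon bonded to O1 at the right. Its atom attached to C7 is the carbonyl carbon in the propanoyl member and a methylene carbon in the cyanomethyl member, which carries the cyano group one atom away from C7.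

The four numbers rest on the structures optimised at B3LYP-D3(BJ)/def2-SVP; for both members the reaction energy is taken between the separate, relaxed molecules of the two sides, right-hand side less left-hand side; the four reaction energies are electronic energies, computed for the gas phase; lower means further towards the negative; at 1.0 kcal/mol or less apart, two reaction energies are too close to call.

At M06-2X/def2-TZVP, -9.8 kcal/mol is computed as the reaction energy of the propanoyl member, -11.8 kcal/mol as that of the cyanomethyl member; the two differ by 2.0 kcal/mol, with the cyanomethyl member the lower.

The propanoyl member's reaction energy at ωB97M-V/def2-TZVP amounts to -11.7 kcal/mol, the cyanomethyl member's to -13.6 kcal/mol; the cyanomethyl member's reaction energy is the lower of the two, by 1.9 kcal/mol.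

On paper, the cyanomethyl member's reaction forwards and the propanoyl member's backwards add up to an exchange, whose energy is the cyanomethyl member's reaction energy less the propanoyl member's.

On going from M06-2X/def2-TZVP to ωB97M-V/def2-TZVP the reaction energy of the propanoyl member shifts by -1.9 kcal/mol, the one of the cyanomethyl member by -1.8 kcal/mol; the difference between the two changes by 0.1 kcal/mol, from -2.0 kcal/mol to -1.9 kcal/mol.

In this class, where 245 pairs of 216 reactions are counted, the median shift of a reaction energy is 2.2 kcal/mol in size, the median change of a difference 0.2 kcal/mol; eight in ten differences change by 0.5 kcal/mol or less; a lower member is named at M06-2X/def2-TZVP in 173 pairs; at ωB97M-V/def2-TZVP that member stays lower in 167, gives way in none, and the call is too close in 6; the pairs counted for the class include this pair.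

If a pair is a new one of this class, the difference at ωB97M-V/def2-TZVP can be put equal to the one at M06-2X/def2-TZVP, a rule that is off by 0.5 kcal/mol or less eight times out of ten; the lower member stays the lower in 167 of 173 pairs that can be ranked; a difference changes by 0.2 kcal/mol in the median, a reaction energy on its own shifts by 2.2 kcal/mol: at least twice as much; agreement between the two settings is counted; the accuracy of either level is a separate matter.

Carried over unchanged, this pair's difference would be off by 0.1 kcal/mol, within the 0.5 kcal/mol allowed; the cyanomethyl member stays the lower member, at M06-2X/def2-TZVP and at ωB97M-V/def2-TZVP.

How often such an estimate holds was counted on some computed cases of the class; for further cases it may hold less often.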